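The forecaster could see the two drawn molecules, the product, and the list of bonds that change. It could see no energy, no optimised geometry and no bond order. To name the molecules: partner A is `C=CC[N+:9](=[CH2:6])[O-:3]`, which bears O3, C6 and N9, and partner B is `[CH2:5]=[CH:4]NC(C)=O`, which bears C4 and C5.

What do the drawings alone say? In partner A the nitrogen N9 bears a formal positive charge and the oxygen O3 a formal negative one, and C6 is an unsubstituted methylene end. In partner B the carbon C4 carries the acetamido nitrogen, and C5 is the terminal carbon of the double bond. The product `C=CC[N:9]1[CH2:6][CH2:5][C@H:4](NC(C)=O)[O:3]1` holds a five-membered ring made of O3, N9, C6, C5 and C4. Two new bonds are needed for it: C6-C5 forms and O3-C4 forms. On the way C6-N9 drops to a single bond, and C5-C4 drops to a single bond as well.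

How would the two new bonds look at the saddle point? The forecaster reasoned that the lone pair of the amide nitrogen pushes density onto C5, although the neighbouring carbonyl group claims part of it. To the forecaster C5 was therefore the nucleophilic end, and it pictured C4 as the carbon that could carry positive character. It reasoned that C5 would reach for C6 of its own accord, while the oxygen would have to wait for charge to build up at C4. The C6-C5 distance was expected to be clearly the shorter of the two.

How high would the barrier be? The forecaster thought that the bare methylene end of the dipole should keep the barrier low. It argued that the amide conjugation should temper the alkene and push the barrier up somewhat.

Where on the path would the saddle point lie? The forecaster reasoned that both new bonds would still be long there and that making two sigma bonds should release much energy. From this it concluded that the transition state should come early.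

Now the calculation, beginning with the course of the path: the path runs in one stage. The reacting atoms form a ring of five atoms at the saddle point, in the endo arrangement.

The carbon-carbon contact is the next question. The optimised saddle point has C6-C5 at 2.09 Å at the transition state. For this distance, the forecast of 2.15 Å for C6-C5 was 0.06 Å too long, which counts as a hit.

Then the contact from oxygen to carbon. In the same structure one finds O3-C4 at 2.25 Å. The forecast of 2.35 Å for O3-C4 was 0.10 Å too long, which counts as a hit.

An energy needs its convention stated, and here what follows is electronic energy at ωB97M-V/def2-TZVP on geometries from B3LYP-D3(BJ)/def2-SVP in the gas phase wherever nothing else is named, with each barrier counted from the separated molecules. Several functionals were applied to one set of geometries: with the saddle point and the minima on both sides kept as optimised at B3LYP-D3(BJ)/def2-SVP, the barrier in electronic energy above the separated molecules in the gas phase comes to 4.8 kcal/mol at B3LYP-D3(BJ)/def2-SVP, 3.8 kcal/mol at PBE0-D3(BJ)/def2-SVP, 8.5 kcal/mol at PBE0-D3(BJ)/def2-TZVP, 7.7 kcal/mol at ωB97X-D/def2-SVP and 11.9 kcal/mol at ωB97M-V/def2-TZVP. As to the height of the climb, the blind forecast of 14.0 kcal/mol for the barrier in electronic energy above the separated molecules at ωB97M-V/def2-TZVP//B3LYP-D3(BJ)/def2-SVP in the gas phase was 2.1 kcal/mol too high. The product side is reached with a -37.1 kcal/mol reaction energy in electronic energy between the separate, relaxed molecules of the two sides at ωB97M-V/def2-TZVP//B3LYP-D3(BJ)/def2-SVP in the gas phase.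

How far have the bonds come at the saddle point? A word on definitions: charges are IAO charges and bond orders are Wiberg bond orders in the IAO basis, at B3LYP-D3(BJ)/def2-SVP. By that count C6-C5 has made 45% of its change in bond order at the transition state, and O3-C4 has made 30% of its change in bond order. Over both bonds, on average the two forming bonds stand at 38% of their change in bond order. On the position of the saddle point along the path, the blind forecast that the transition state would be early holds: the transition state is early.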